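`[CH:8]#[N+:7][S-:3].CC[C:6](C=O)=[CH2:4]`

Start with what hangs on the atoms that matter: C6 of the alkene carries an ethyl group and a formyl group, C4 is a methylene end with two hydrogens, and C8 of the other partner carries a single hydrogen: `[CH:8]#[N+:7][S-:3].CC[C:6](C=O)=[CH2:4]>>CC[C@@:6]1(C=O)[S:3][N:7]=[CH:8][CH2:4]1`. The step drawn here, read from left to right, is a 1,3-dipolar cycloaddition of a nitrile sulfide to an alkene.

Take the nitrile sulfide `[CH:8]#[N+:7][S-:3]` as a chain of three atoms. C8 is joined to N7 by a triple bond, N7 is joined to S3 by a single bond, N7 has a formal plus charge and S3 a formal minus charge. C8 and S3 are the two ends of the chain, and N7 is the atom in the middle. The alkene `CC[C:6](C=O)=[CH2:4]` has its double bond between C4 and C6. C6 has no hydrogen, and the formyl carbon is bonded straight to it, so the carbon-oxygen double bond of that group stands one bond away from C4-C6.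

Two bonds form and none breaks. C8-C4 forms between the carbon end of the nitrile sulfide and the methylene end of the alkene. S3-C6 forms between the sulfur end and the alkene carbon with the two groups on it. C8-N7, triple as drawn, is a double bond in the product, and C4-C6 drops to a single bond.

The product `CC[C@@:6]1(C=O)[S:3][N:7]=[CH:8][CH2:4]1` has a new five-membered ring, with sulfur bonded to nitrogen inside it and no formal charges left. C6 now bears S3, C4, the ethyl group and the formyl group, four different groups, and it is drawn as one mirror-image form.

Counted from the separated molecules: electronic energies, gas phase, geometries from B3LYP-D3(BJ)/def2-SVP throughout. This step's barrier reads 2.2 kcal/mol at B3LYP-D3(BJ)/def2-SVP and 4.5 kcal/mol at B3LYP-D3(BJ)/def2-TZVP, a move by +2.3 kcal/mol. For that change the class's median is +3.0 kcal/mol over 462 steps computed alike; eight of ten lie between +2.2 kcal/mol and +4.2 kcal/mol; this step lies inside that span. A next step of this class computed alike: its barrier at B3LYP-D3(BJ)/def2-SVP plus the class's median, give or take 1.2 kcal/mol, is what to expect at B3LYP-D3(BJ)/def2-TZVP: it held in eight of ten or more of these steps. For this step the sum is 5.2 kcal/mol and the barrier at B3LYP-D3(BJ)/def2-TZVP 4.5 kcal/mol: 0.7 kcal/mol apart, within the allowance; without the median added the miss is 2.3 kcal/mol; this step is one of the 462 steps counted.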